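`COC(=O)[C:4]#[N+:3][N-:9]C.C1COC(C[C:2]#[CH:1])O1`

Bonds first. C4-C1 has to form, and N9-C2 has to form, and I read both off `COC(=O)[C:4]#[N+:3][N-:9]C.C1COC(C[C:2]#[CH:1])O1>>COC(=O)[c:4]1[n:3][n:9](C)[c:2](CC2OCCO2)[cH:1]1`. I see no bond drawn as breaking. The step drawn here, read from left to right, is a 1,3-dipolar cycloaddition of a nitrile imine to an alkyne.

One partner is `C[N-:9][N+:3]#[C:4]C(=O)OC`. C4 carries the ester group and is triply bonded to N3. N3 bears the formal plus charge. N9 bears the formal minus charge and a methyl group, and it is joined to N3 by a single bond. The other partner is `[CH:1]#[C:2]CC1OCCO1`. C1 is the terminal carbon and keeps its hydrogen. C2 carries a methylene group, and that methylene is tied to a ring with two oxygens. C1-C2 is the triple bond. So C4 has to reach C1, and N9 has to reach C2. I commit to that pairing.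

The product is `COC(=O)[c:4]1[cH:1][c:2](CC2OCCO2)[n:9](C)[n:3]1`. It holds a new five-membered ring. I walk round it: C4, N3, N9, C2, C1, back to C4. N3-N9 stays inside that ring. C4-N3 and C1-C2 stay inside it too. The methyl group stands on N9, the ester group on C4, the methylene group on C2. The ester group and the ring with two oxygens are drawn alike on both sides. I leave them aside.

Now the ground rules for the numbers. Read every energy as electronic energy at B3LYP-D3(BJ)/def2-SVP in the gas phase unless the sentence names something else, and every barrier as measured from the complex of the two partners. The bond orders are of Wiberg's kind, in the IAO basis. Questions stay open, and I take them in turn.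

Where does the transition state lie? The transition state lies at 16% of the stretch of the path in which the bonds change. I turn to C4-C1 and N9-C2 at that point. At 16% of the stretch of the path in which the bonds change the electronic energy at B3LYP-D3(BJ)/def2-SVP in the gas phase is 8.8 kcal/mol above the complex of the two partners, with C4-C1 at 2.24 Å (bond order 0.24), N9-C2 at 2.62 Å (0.13).

Is this transition state early or late? Early or late is judged here by the bond orders: on average the two forming bonds have come 14% of their way at the transition state (early under 40%, late over 60%), which makes it early; the place on the way, in per cent of the stretch, is a second measure.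

How high is it? The calculation gives an 8.8 kcal/mol barrier at B3LYP-D3(BJ)/def2-SVP in the gas phase, in electronic energy, above the complex of the two partners. Beside it stands an 11.8 kcal/mol barrier at ωB97M-V/def2-TZVP//B3LYP-D3(BJ)/def2-SVP in the gas phase, in electronic energy, above the complex of the two partners.

The path runs in one stage.

Do the two new bonds change together or one after the other? Along the path N9-C2 lags behind C4-C1. C4-C1 is half changed at 37% of the stretch of the path in which the bonds change, and N9-C2 is half changed at 61% of that stretch.

I look at C4-C1 and N9-C2 once more. At 74% of the stretch of the path in which the bonds change the electronic energy at B3LYP-D3(BJ)/def2-SVP in the gas phase is 48.6 kcal/mol below the complex of the two partners, with C4-C1 at 1.48 Å (bond order 1.13), N9-C2 at 1.94 Å (0.79). At 74% of that stretch the path is not yet at its end: the energy there lies 60.8 kcal/mol above the minimum at the product end of the path. The calculation finds a reaction energy of -109.4 kcal/mol at B3LYP-D3(BJ)/def2-SVP in the gas phase, in electronic energy, between the minima at the two ends of the path.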